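`CC(C)(C(F)(F)F)[c:2]1[n:8][s:4][c:9](=O)[o:6]1`

Two bonds have to break in this step, and we write them on the board straight away: C2-O6 and S4-C9. Both are ring bonds, and the drawing shows no new bond between atoms that were apart on the left. Here is the reaction as drawn: `CC(C)(C(F)(F)F)[c:2]1[n:8][s:4][c:9](=O)[o:6]1>>CC(C)(C(F)(F)F)[C:2]#[N+:8][S-:4].O=[C:9]=[O:6]`. The step drawn here, read from left to right, is a loss of carbon dioxide from a 1,3,4-oxathiazol-2-one to a nitrile sulfide.

Let us read the left side slowly. The ring has five members. Going round it we meet C2, N8, S4, C9 and O6, and O6 is joined back to C2. C9 carries a carbonyl oxygen outside the ring, so C9 is bonded to S4, to O6 and to that oxygen. C2 carries a quaternary carbon, which holds two methyl groups and a trifluoromethyl group, and we see this substituent unchanged on the right side.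

Now the right side. With C2-O6 and S4-C9 broken, the ring is open and two fragments are drawn. One is carbon dioxide, made of C9, O6 and the old carbonyl oxygen. The other keeps the chain of C2, N8 and S4, drawn with a triple bond in C2-N8, a positive formal charge on N8 and a negative formal charge on S4.

Two matters are open for us: where the transition state lies on the way, and whether the two ring bonds go in concert or in turn. We need two conventions on the board to follow this. What follows is electronic energy at B3LYP-D3(BJ)/def2-SVP in the gas phase wherever nothing else is named, with each barrier counted from the minimum at the reactant end of the path. By bond order is meant the Wiberg bond order in the IAO basis.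

We fix our eyes on C2-O6 and S4-C9 in the ring. The point at 1% of the stretch of the path in which the bonds change has an electronic energy at B3LYP-D3(BJ)/def2-SVP in the gas phase of 5.9 kcal/mol above the minimum at the reactant end of the path, with 1.44 Å for C2-O6 (bond order 0.97), 1.84 Å for S4-C9 (0.99).

Next comes the top of the climb. Where on the way does the transition state lie? The transition state is reached at 48% of the stretch of the path in which the bonds change. Its height comes out as a barrier of 33.4 kcal/mol in electronic energy above the minimum at the reactant end of the path at B3LYP-D3(BJ)/def2-SVP in the gas phase. Beside that stands a barrier of 40.1 kcal/mol in electronic energy above the minimum at the reactant end of the path at ωB97M-V/def2-TZVP//B3LYP-D3(BJ)/def2-SVP in the gas phase.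

How far have the bond changes come at that saddle point? Judged by how far the bond changes have come at the transition state, 62% on average (under 40% early, over 60% late), the transition state is late; the per cent of the stretch says where it lies on the way, which is another measure.

And the two ring bonds: do they break together or one after the other? Along the path C2-O6 changes before S4-C9. Side by side, C2-O6 has made half of its change by 31% of the stretch of the path in which the bonds change, and S4-C9 has made half of its change by 49% of that stretch. Along the path the bonds change in one stage.

We look once more at C2-O6 and S4-C9. The point at 77% of the stretch of the path in which the bonds change has an electronic energy at B3LYP-D3(BJ)/def2-SVP in the gas phase of 26.4 kcal/mol above the minimum at the reactant end of the path, with 2.33 Å for C2-O6 (bond order 0.05), 2.48 Å for S4-C9 (0.24). At 77% of that stretch the path is not yet at its end: the energy there lies 18.0 kcal/mol above the minimum at the product end of the path. The calculation gives a reaction energy of 8.4 kcal/mol in electronic energy between the minima at the two ends of the path at B3LYP-D3(BJ)/def2-SVP in the gas phase.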